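`CO/[CH:9]=[CH:4]/[CH:1]=[CH2:7].N#C/[CH:6]=[CH:8]\C#N`

Bond bookkeeping to start. C7-C6 forms and C9-C8 forms; these are the two new bonds between the diene `[CH2:7]=[CH:1]/[CH:4]=[CH:9]/OC` and the dinitrile `N#C/[CH:6]=[CH:8]\C#N`. Within the diene, C7-C1 drops to a single bond, C4-C9 drops to a single bond, and C1-C4 rises to a double bond. In the alkene partner, C6-C8 drops to a single bond. With labels the whole step is `CO/[CH:9]=[CH:4]/[CH:1]=[CH2:7].N#C/[CH:6]=[CH:8]\C#N>>CO[C@H:9]1[CH:4]=[CH:1][CH2:7][C@@H:6](C#N)[C@H:8]1C#N`. The methoxy group stands on C9, and C6 and C8 each carry a cyano group, so the product `CO[C@H]1C=CC[C@@H](C#N)[C@H]1C#N` is a cyclohexene with three substituted ring carbons in a row. At the saddle point the reacting atoms form a ring of six atoms, and the approach is endo.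

How the numbers were made: the saddle point and the minima on both sides were optimised at B3LYP-D3(BJ)/def2-SVP in the gas phase, and every other level is a single point on those structures. Convention for these notes: unless something else is named, an energy here is an electronic energy at B3LYP-D3(BJ)/def2-SVP in the gas phase, and a barrier is counted from the separated molecules.

Questions for myself. How high is the barrier for this step? How far does the number differ when the level is exchanged while the structures stay as they are? In which direction does each exchange go?

Shifts before absolute values, starting with the other level that carries the same functional name. Set against B3LYP-D3(BJ)/def2-SVP, B3LYP/6-31G(d)//B3LYP-D3(BJ)/def2-SVP raises the barrier, counted from the separated molecules, by 10.1 kcal/mol, both in electronic energy in the gas phase (this shift includes the effect of dropping the dispersion correction). Next, the level that keeps the basis set of the optimisation: set against B3LYP-D3(BJ)/def2-SVP, PBE0-D3(BJ)/def2-SVP//B3LYP-D3(BJ)/def2-SVP lowers the barrier, counted from the separated molecules, by 2.4 kcal/mol, both in electronic energy in the gas phase. Then the two levels with the triple-zeta basis set. Set against B3LYP-D3(BJ)/def2-SVP, ωB97M-V/def2-TZVP//B3LYP-D3(BJ)/def2-SVP raises the barrier, counted from the separated molecules, by 6.0 kcal/mol, both in electronic energy in the gas phase. For the remaining one, set against B3LYP-D3(BJ)/def2-SVP, ωB97X-D/def2-TZVP//B3LYP-D3(BJ)/def2-SVP raises the barrier, counted from the separated molecules, by 6.8 kcal/mol, both in electronic energy in the gas phase.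

Now the barriers themselves, same order of levels, so that I can quote each one with its level attached: the barrier in electronic energy above the separated molecules in the gas phase, always with the saddle point and the minima on both sides as optimised at B3LYP-D3(BJ)/def2-SVP, comes to 8.5 kcal/mol at B3LYP-D3(BJ)/def2-SVP, 18.6 kcal/mol at B3LYP/6-31G(d), 6.1 kcal/mol at PBE0-D3(BJ)/def2-SVP, 14.6 kcal/mol at ωB97M-V/def2-TZVP and 15.3 kcal/mol at ωB97X-D/def2-TZVP.

Reaction energies get their own paragraph. What does ring closure release at each level? The geometry's own level yields a reaction energy in electronic energy between the separate, relaxed molecules of the two sides at B3LYP-D3(BJ)/def2-SVP in the gas phase that comes to -38.3 kcal/mol. The first single point has a reaction energy in electronic energy between the separate, relaxed molecules of the two sides at B3LYP/6-31G(d)//B3LYP-D3(BJ)/def2-SVP in the gas phase that comes to -29.5 kcal/mol. After it comes a reaction energy in electronic energy between the separate, relaxed molecules of the two sides at PBE0-D3(BJ)/def2-SVP//B3LYP-D3(BJ)/def2-SVP in the gas phase that comes to -48.2 kcal/mol. The fourth entry is a reaction energy in electronic energy between the separate, relaxed molecules of the two sides at ωB97M-V/def2-TZVP//B3LYP-D3(BJ)/def2-SVP in the gas phase that comes to -43.5 kcal/mol. Closing the set is a reaction energy in electronic energy between the separate, relaxed molecules of the two sides at ωB97X-D/def2-TZVP//B3LYP-D3(BJ)/def2-SVP in the gas phase that comes to -40.9 kcal/mol.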